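Exam question: trace the step `[H]/N=[CH:1]/[O:2][CH2:7][N:5](C)[CH:9]=[CH2:6]>>[O:2]=[CH2:7].[H]/N=[CH:1]/[CH2:6]/[CH:9]=[N:5]\C` from the reactant end of its path to the product end, locating the transition state and the sequence in which the bonds change.

C1 carries a doubly bonded nitrogen with its hydrogen, and a single bond to O2. O2 leads on to the methylene carbon C7, and C7 is bonded to N5. N5 bears a methyl group and a vinyl group, with C9 on the nitrogen and C6 as the methylene end. The chain of atoms runs C1, O2, C7, N5, C9, C6. On the other side of the arrow stand `[O:2]=[CH2:7]`, which holds O2 and C7, and `[H]/N=[CH:1]/[CH2:6]/[CH:9]=[N:5]\C`, which holds C1, C6, C9 and N5. Comparing the two sides, C1-C6 is the one new bond, while C1-O2 and C7-N5 break. C7-O2 rises to a double bond, N5-C9 rises to a double bond, and C9-C6 drops to a single bond. The reacting atoms form a ring of six atoms at the transition state.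

For the path itself, what follows is electronic energy at B3LYP-D3(BJ)/def2-SVP in the gas phase wherever nothing else is named, with each barrier counted from the minimum at the reactant end of the path. Charges are IAO charges and bond orders are Wiberg bond orders in the IAO basis. C1-C6, C1-O2 and C7-N5 are the bonds to watch. 1% into the stretch of the path in which the bonds change, the electronic energy at B3LYP-D3(BJ)/def2-SVP in the gas phase stands at 28.6 kcal/mol above the minimum at the reactant end of the path; C1-C6 is 2.33 Å long (bond order 0.10), C1-O2 is 1.39 Å long (1.03), C7-N5 is 1.45 Å long (1.01).

Where does the transition state lie? The transition state lies at 43% of the stretch of the path in which the bonds change, and judged by how far the bond changes have come, the transition state is central. How high does it stand? The calculation gives a 70.6 kcal/mol barrier in electronic energy above the minimum at the reactant end of the path at B3LYP-D3(BJ)/def2-SVP in the gas phase. Beside it stands a 73.4 kcal/mol barrier in electronic energy above the minimum at the reactant end of the path at ωB97M-V/def2-TZVP//B3LYP-D3(BJ)/def2-SVP in the gas phase.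

How do C1-C6 and C1-O2 each stand against C7-N5 at this saddle point? At the transition state, C7-N5 is less advanced than C1-C6, and C1-O2 is further along than C7-N5 at the transition state. Do the bonds change together or one after the other? Along the path C1-C6 changes before C7-N5, and along the path C7-N5 lags behind C1-O2. At what point of the stretch does each bond reach the midpoint of its change? C1-C6 reaches half of its change at 36% of the stretch of the path in which the bonds change, C1-O2 reaches half of its change at 41% of that stretch, and C7-N5 reaches half of its change at 62% of that stretch. Along the path the bonds change in one stage.

Further on, C1 and O2 are the atoms to read, with C7 and N5 beside them. 99% into the stretch of the path in which the bonds change, the electronic energy at B3LYP-D3(BJ)/def2-SVP in the gas phase stands at 33.6 kcal/mol above the minimum at the reactant end of the path; C1-C6 is 1.53 Å long (bond order 0.97), C1-O2 is 2.43 Å long (0.04), C7-N5 is 2.21 Å long (0.13). The point at 99% of that stretch is not the path's end: its energy stands 15.4 kcal/mol above the minimum at the product end of the path. The step has a reaction energy of 18.2 kcal/mol in electronic energy between the minima at the two ends of the path at B3LYP-D3(BJ)/def2-SVP in the gas phase.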